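`CO[C@H:4]1[C:7](=O)[CH:9]=[C:5]1c1ccccc1Cl`

The bond that has to be broken is C7-C4, the ring bond between the carbonyl carbon and the carbon that bears the methoxy group, and no bond between atoms not already joined has to be made. In the same step C7-C9 rises to a double bond, C5-C4 rises to a double bond and C9-C5 drops to a single bond.

The reactant, `CO[C@H:4]1[C:7](=O)[CH:9]=[C:5]1c1ccccc1Cl`, holds a four-membered all-carbon ring with one ketone and one double bond in it. Going round the ring, C7 carries the carbonyl oxygen, C9 carries one hydrogen and is doubly bonded to C5, C5 carries the aryl group, and C4, bonded to both C5 and C7, carries a hydrogen and the methoxy group. The aryl group is a phenyl ring with a chlorine on the carbon next to the one attached to C5. C4 is the one stereocentre of the molecule.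

The product, `CO/[CH:4]=[C:5](\c1ccccc1Cl)[CH:9]=[C:7]=O`, is an isomer of the reactant in which the same four carbons form an open chain, in the order C4, C5, C9, C7. C7 stands at the end of the chain, doubly bonded to both C9 and its oxygen. C9 keeps its hydrogen and lies between C5 and C7. C5 keeps the aryl group, with the chlorine still on the same ring carbon. C4 keeps its hydrogen and the methoxy group, and it is a stereocentre no longer. The double bond between C4 and C5 is drawn with the methoxy group and the aryl group cis to each other, which places the methoxy group trans to the chain that runs on through C9 to C7.

A card of this reaction's class is counted over 45 reactions that we have computed ourselves, each with a path that joins its two ends; each is, as drawn, an electrocyclic ring opening of a cyclobutenone to a vinylketene; all of them are computed here along the path that forms the new stereogenic double bond in the (Z) form, start from a cyclobutenone with a group at position 4, and have an aryl or hetaryl group as their varied group. A barrier counts from the minimum at the reactant end of the path; all energies are electronic, at ωB97M-V/def2-TZVP//B3LYP-D3(BJ)/def2-SVP in the gas phase. The card's median barrier is 26.0 kcal/mol, and eight of ten of its barriers lie between 21.7 kcal/mol and 32.7 kcal/mol. With each member left out in turn, the median of the others misses its barrier by 3.2 kcal/mol on the mean and comes within two kcal/mol for 42% of them. For this reaction the estimate, the median of the other members, is 26.0 kcal/mol. The barrier from the calculation itself is 23.9 kcal/mol. Among the card's barriers this one lies inside the span that holds eight of ten. The estimate is 2.1 kcal/mol too high; this miss is smaller than the card's mean error, 3.2 kcal/mol. At the saddle point, C7-C4 measures 2.09 Å to 2.17 Å in eight of ten of the card's reactions, 2.13 Å by the card's estimate and 2.08 Å in the calculation. By how far its bonds have changed, this is a central transition state.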